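How far does the barrier of this step move between the two kinds of calculation, and what should I allow for on a next step of its class?

Start with the drawing: `C[C:4](=[CH2:5])[C:6](C(=O)C(F)(F)F)=[N+:1]=[N-:9]>>C[C:4]1=[C:6](C(=O)C(F)(F)F)[N:1]=[N:9][CH2:5]1`. On the left, C6 carries the diazo group, running through N1 to the terminal N9, and a trifluoroacetyl group, whose carbonyl carbon is bonded directly to C6. Next to it, C4 carries a methyl group and is double-bonded to C5, a methylene end with two hydrogens. As drawn, from left to right, this step is a 1,5-electrocyclisation of a vinyldiazo compound to a 3H-pyrazole. The two ends of this chain are C5 and N9, with C4, C6 and N1 between them. C5-N9 forms, and it is the one bond that the drawing adds. C4-C6 rises to a double bond, and C5-C4 and C6-N1 drop to single bonds. The reactant is drawn with a formal plus charge on N1 and a formal minus charge on N9; the product is drawn with no formal charges. New in the product is a five-membered ring of three carbons and two nitrogens, in which C5 is a methylene group between C4 and N9.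

Electronic energies in the gas phase, barriers from the reactant at its lowest located minimum; both levels on geometries from B3LYP-D3(BJ)/def2-SVP. 25.8 kcal/mol at B3LYP/def2-SVP, 25.7 kcal/mol at B3LYP-D3(BJ)/def2-SVP: this step's barrier moves by -0.1 kcal/mol between the two. The class's own record, 65 steps computed alike: a median move of -0.3 kcal/mol, eight of ten from -0.7 kcal/mol to -0.1 kcal/mol: this step lies at the upper edge of that span. In the median the class hardly moves, by -0.3 kcal/mol: what matters is the allowance; for a next step computed alike expect the barrier at B3LYP-D3(BJ)/def2-SVP within 0.4 kcal/mol of its barrier at B3LYP/def2-SVP plus the class's median: it held in eight of ten or more of these steps. Left as it stands, this step's 25.8 kcal/mol at B3LYP/def2-SVP lies 0.1 kcal/mol from its barrier at B3LYP-D3(BJ)/def2-SVP; once the median is added the distance is 0.2 kcal/mol (the sum: 25.5 kcal/mol): within the allowance; here the barrier at B3LYP/def2-SVP taken as it is lies nearer than the sum. This step is itself among the 65 steps counted.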